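`COC(=O)[C@@H]1C[C@@H:6]2[CH:5]=[CH:3][C@@:7]1(C(=O)OC)[C:2](=O)[O:1]2`

Reading the drawing: C7 is a quaternary ring carbon carrying an ester group and the lactone carbonyl carbon C2, and its ring neighbour carries the second ester group. C6 carries the lactone oxygen O1 and one hydrogen, and it is joined to a ring methylene. C5 and C3 are the two alkene carbons linking C6 to C7.

The step as drawn: `COC(=O)[C@@H]1C[C@@H:6]2[CH:5]=[CH:3][C@@:7]1(C(=O)OC)[C:2](=O)[O:1]2>>COC(=O)[C@@H]1C[CH:6]=[CH:5][CH:3]=[C:7]1C(=O)OC.O=[C:2]=[O:1]`.

The step drawn here, read from left to right, is a retro-Diels-Alder loss of carbon dioxide from the bicyclic adduct of a 2-pyrone and an alkene.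

Bookkeeping from the drawing: C7-C2 breaks and C6-O1 breaks. C7-C3 rises to a double bond, C5-C6 rises to a double bond, and C3-C5 drops to a single bond. O1-C2 gains double-bond character in the carbon dioxide that leaves.

Now the forecast, from structures alone. The forecaster reasoned that six electrons would move in a cyclic array. It judged the fragmentation allowed and expected a single transition state. The ester group on C7 should slightly stabilize that transition state through the forming pi system. The forecaster expected a barrier typical of lactone extrusions. For the overall energy, it reasoned that opening the bicyclic framework would pay, with a conjugated diene and a very stable carbon dioxide to gain. It weighed against this the trade of two sigma bonds for two pi bonds, and it expected a downhill reaction.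

What follows is electronic energy at ωB97M-V/def2-TZVP on geometries from B3LYP-D3(BJ)/def2-SVP in the gas phase wherever nothing else is named, with each barrier counted from the reactant at its lowest located minimum.

The climb to the saddle point is a barrier in electronic energy above the reactant at its lowest located minimum at ωB97M-V/def2-TZVP//B3LYP-D3(BJ)/def2-SVP in the gas phase that comes to 35.6 kcal/mol.

The blind forecast of 32.0 kcal/mol for the barrier in electronic energy above the reactant at its lowest located minimum at ωB97M-V/def2-TZVP//B3LYP-D3(BJ)/def2-SVP in the gas phase came out 3.6 kcal/mol too low.

Next, the kind of energy. With zero-point energy the figure is a barrier in electronic energy with zero-point energy above the reactant at its lowest located minimum at ωB97M-V/def2-TZVP//B3LYP-D3(BJ)/def2-SVP in the gas phase that comes to 33.2 kcal/mol.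

The enthalpy of activation is the enthalpy of the transition state minus the enthalpy of the reactant.

The calculation has a barrier in enthalpy above the reactant at its lowest located minimum at ωB97M-V/def2-TZVP//B3LYP-D3(BJ)/def2-SVP in the gas phase that comes to 33.5 kcal/mol. Free energy brings a barrier in free energy (harmonic, 1 atm) above the reactant at its lowest located minimum at ωB97M-V/def2-TZVP//B3LYP-D3(BJ)/def2-SVP in the gas phase that comes to 32.8 kcal/mol. For comparison, going from electronic energy to free energy (harmonic, 1 atm) at B3LYP-D3(BJ)/def2-SVP in the gas phase lowers the barrier, counted from the reactant at its lowest located minimum, by 2.8 kcal/mol. Treating the low modes after Grimme gives a barrier in free energy (low modes after Grimme, 1 atm) above the reactant at its lowest located minimum at ωB97M-V/def2-TZVP//B3LYP-D3(BJ)/def2-SVP in the gas phase that comes to 32.9 kcal/mol.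

Then the standard state. Switching it gives a barrier in free energy (harmonic, 1 M) above the reactant at its lowest located minimum at ωB97M-V/def2-TZVP//B3LYP-D3(BJ)/def2-SVP in the gas phase that comes to 32.8 kcal/mol. The low-mode version there is a barrier in free energy (low modes after Grimme, 1 M) above the reactant at its lowest located minimum at ωB97M-V/def2-TZVP//B3LYP-D3(BJ)/def2-SVP in the gas phase that comes to 32.9 kcal/mol.

Where does the count start? The minimum at the reactant end of the path is a starting point of its own, and from it the calculation has a barrier in electronic energy above the minimum at the reactant end of the path at ωB97M-V/def2-TZVP//B3LYP-D3(BJ)/def2-SVP in the gas phase that comes to 35.6 kcal/mol.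

Last, where the step leads. The path has a reaction energy in electronic energy between the minima at the two ends of the path at ωB97M-V/def2-TZVP//B3LYP-D3(BJ)/def2-SVP in the gas phase that comes to -9.1 kcal/mol. It also shows a reaction energy in electronic energy between the minima at the two ends of the path at B3LYP-D3(BJ)/def2-SVP in the gas phase that comes to -13.1 kcal/mol. The reaction has a reaction energy in electronic energy between the separate, relaxed molecules of the two sides at ωB97M-V/def2-TZVP//B3LYP-D3(BJ)/def2-SVP in the gas phase that comes to -6.1 kcal/mol.

The blind forecast of -10.0 kcal/mol for the reaction energy in electronic energy between the separate, relaxed molecules of the two sides at ωB97M-V/def2-TZVP//B3LYP-D3(BJ)/def2-SVP in the gas phase came out 3.9 kcal/mol too low.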